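What sits on the reacting atoms of `N#C[C:4]#[N+:2][O-:3].CO[C:7]1=[CH:6]CCCC1=O>>CO[C@:7]12C(=O)CCC[C@H:6]1[O:3][N:2]=[C:4]2C#N`? The left partner is a nitrile oxide: C4 is triple-bonded to N2, N2 carries the formal positive charge, O3 carries the formal negative charge, and C4 bears a cyano group as its one substituent. The right partner is a six-membered ring. C7 and C6 are joined by the ring's double bond. C7 bears a methoxy group and stands next to the ring ketone, and C6 bears one hydrogen and stands next to a ring methylene.

Which atoms of the two partners meet? The drawn product settles that. C4 is joined to C7, and O3 is joined to C6. The carbon end of the nitrile oxide bonds to the carbon with the methoxy group, and the oxygen end bonds to the carbon with the hydrogen.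

What does the product look like around the new bonds? C7, C6, O3, N2 and C4 make a five-membered ring, fused to the six-membered ring along C7-C6. C4 keeps its cyano group and is doubly bonded to N2. C7 has four bonds to non-hydrogen atoms: the methoxy oxygen, the ketone carbon, C6 and C4. C6 holds O3, its hydrogen, the methylene carbon and C7. Both C6 and C7 are drawn as stereocentres.

Which bonds change? Two bonds form, C4-C7 and O3-C6, in the same step. C4-N2 drops to a double bond, and C7-C6 drops to a single bond. At the saddle point the reacting atoms form a ring of five atoms.

How high is the barrier on the way to this ring?

Energies are electronic, at B3LYP-D3(BJ)/def2-SVP; the barrier is counted from the complex of the two partners; each number in a solvent rests on single points at the gas-phase geometries and is set against the gas phase; 0.5 kcal/mol or less counts as about the same. The calculation finds a barrier of 15.9 kcal/mol in the gas phase for this step.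

In the conductor-like model acetonitrile lowers the barrier by 0.4 kcal/mol and toluene lowers it by 0.2 kcal/mol: both count as about the same as in the gas phase. In SMD acetonitrile lowers the barrier by 0.3 kcal/mol and toluene raises it by 0.6 kcal/mol: the first counts as about the same as in the gas phase. The two continuum models part most for toluene: SMD gives a barrier 0.8 kcal/mol higher than the conductor-like model.

By charge is meant the IAO charge. The labelled atoms are C4, N2 and O3 of the nitrile oxide and C6 and C7 of the ring, where C4-C7 and O3-C6 form, C4-N2 drops to a double bond and C7-C6 drops to a single bond. At the transition state the labelled atoms bear 0.17 e less charge, signs aside, than at the reactant end of the path. Take 100 steps computed alike whose labelled atoms bear over 0.10 e less charge, signs aside, at the transition state: acetonitrile in the conductor-like model lowers the barrier in 31 of them, leaves it about the same in 36 and raises it in 33; this step is among the 36 with about the same barrier; in SMD acetonitrile leaves this step's barrier about the same.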